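How high is the barrier of the step below at each level of theory, and how far does each value stand from the one at the level of the geometry?

In the five-membered ring of `COC(=O)[C:3]1=[CH:2]C[CH:5]=[CH:4]1`, C3 carries the ester group and is double-bonded to C2, C4 is double-bonded to C5, and a methylene group links C2 to C5. In `CCC[CH:9]=[O:6]`, C9 carries a propyl group and a hydrogen and is double-bonded to O6. The step as drawn is `COC(=O)[C:3]1=[CH:2]C[CH:5]=[CH:4]1.CCC[CH:9]=[O:6]>>CCC[C@@H:9]1[C@@H:2]2C[C@@H:5]([CH:4]=[C:3]2C(=O)OC)[O:6]1`. The step drawn here, read from left to right, is a hetero-Diels-Alder reaction of a diene with a heterodienophile. The new bonds are C2-C9 and C5-O6. C3-C4 rises to a double bond, while C2-C3 and C4-C5 each drop to a single bond, and C9-O6 drops to a single bond. At the saddle point the reacting atoms form a ring of six atoms, in the exo form with propyl as the reference group.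

The saddle point and the minima on both sides were optimised at B3LYP-D3(BJ)/def2-SVP, and every other level is a single point on those geometries. What barrier does each level give, and what separates each value from the one at the level of the geometry? The level is B3LYP-D3(BJ)/def2-SVP in the gas phase, the energies are given in electronic energy and a barrier is counted from the separated molecules, unless something else is named.

The barrier to start from is a barrier of 19.3 kcal/mol above the separated molecules, in electronic energy at B3LYP-D3(BJ)/def2-SVP in the gas phase. The first single point yields a barrier of 27.1 kcal/mol above the separated molecules, in electronic energy at B3LYP/def2-SVP//B3LYP-D3(BJ)/def2-SVP in the gas phase. Next comes a barrier of 23.1 kcal/mol above the separated molecules, in electronic energy at B3LYP-D3(BJ)/def2-TZVP//B3LYP-D3(BJ)/def2-SVP in the gas phase. Among the remaining single points, one yields a barrier of 19.4 kcal/mol above the separated molecules, in electronic energy at PBE0-D3(BJ)/def2-TZVP//B3LYP-D3(BJ)/def2-SVP in the gas phase. Another brings a barrier of 20.9 kcal/mol above the separated molecules, in electronic energy at M06-2X/6-31G(d)//B3LYP-D3(BJ)/def2-SVP in the gas phase. The final one brings a barrier of 25.6 kcal/mol above the separated molecules, in electronic energy at ωB97X-D/def2-TZVP//B3LYP-D3(BJ)/def2-SVP in the gas phase.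

What separates the two sides of the step in energy? For the two sides, the calculation finds a reaction energy that comes to -9.1 kcal/mol between the separate, relaxed molecules of the two sides, in electronic energy at B3LYP-D3(BJ)/def2-SVP in the gas phase. The first single point yields a reaction energy that comes to -2.2 kcal/mol between the separate, relaxed molecules of the two sides, in electronic energy at B3LYP/def2-SVP//B3LYP-D3(BJ)/def2-SVP in the gas phase. Next comes a reaction energy that comes to -3.3 kcal/mol between the separate, relaxed molecules of the two sides, in electronic energy at B3LYP-D3(BJ)/def2-TZVP//B3LYP-D3(BJ)/def2-SVP in the gas phase. The following single point brings a reaction energy that comes to -13.3 kcal/mol between the separate, relaxed molecules of the two sides, in electronic energy at PBE0-D3(BJ)/def2-TZVP//B3LYP-D3(BJ)/def2-SVP in the gas phase. After it stands a reaction energy that comes to -15.5 kcal/mol between the separate, relaxed molecules of the two sides, in electronic energy at M06-2X/6-31G(d)//B3LYP-D3(BJ)/def2-SVP in the gas phase. The final one brings a reaction energy that comes to -8.8 kcal/mol between the separate, relaxed molecules of the two sides, in electronic energy at ωB97X-D/def2-TZVP//B3LYP-D3(BJ)/def2-SVP in the gas phase.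

That leaves the shifts of the barrier, taken in the same order. On the dispersion term, at B3LYP-D3(BJ)/def2-SVP, in electronic energy, the D3(BJ) dispersion term lowers the barrier, counted from the separated molecules, by 7.8 kcal/mol. For the next level, from B3LYP-D3(BJ)/def2-SVP to B3LYP-D3(BJ)/def2-TZVP//B3LYP-D3(BJ)/def2-SVP the barrier, counted from the separated molecules, rises by 3.8 kcal/mol; both barriers are in electronic energy in the gas phase. Turning to the other functionals, from B3LYP-D3(BJ)/def2-SVP to PBE0-D3(BJ)/def2-TZVP//B3LYP-D3(BJ)/def2-SVP the barrier, counted from the separated molecules, moves by 0.1 kcal/mol: the two values count as about the same; both barriers are in electronic energy in the gas phase. Then, from B3LYP-D3(BJ)/def2-SVP to M06-2X/6-31G(d)//B3LYP-D3(BJ)/def2-SVP the barrier, counted from the separated molecules, rises by 1.6 kcal/mol; both barriers are in electronic energy in the gas phase. Finally, from B3LYP-D3(BJ)/def2-SVP to ωB97X-D/def2-TZVP//B3LYP-D3(BJ)/def2-SVP the barrier, counted from the separated molecules, rises by 6.3 kcal/mol; both barriers are in electronic energy in the gas phase.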